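`Cl/[CH:6]=[CH:5]/[CH:3]=[CH2:9].O=C[C:4](Cl)=[CH2:1]`

The forecaster's opening thought goes to the aldehyde group on C4 in `Cl/[CH:6]=[CH:5]/[CH:3]=[CH2:9].O=C[C:4](Cl)=[CH2:1]>>O=C[C@@:4]1(Cl)[C@H:6](Cl)[CH:5]=[CH:3][CH2:9][CH2:1]1`. The forecaster reasoned that this group and the chlorine beside it would leave that molecule electron poor. Let us pause there and read the board with care. The step drawn here, read from left to right, is a Diels-Alder reaction. Partner A is `[CH2:9]=[CH:3]/[CH:5]=[CH:6]/Cl`, which bears C3, C5, C6 and C9, and partner B is `[CH2:1]=[C:4](Cl)C=O`, which bears C1 and C4. On the board, C9 and C1 are both methylene ends, C6 bears a chlorine, and C4 bears a chlorine and the formyl group. We go around the chain: C9-C1 forms, C6-C4 forms, C3-C5 rises to a double bond, and C1-C4, C3-C9 and C5-C6 drop to single bonds. The product carries a six-membered carbon ring with the two chlorines on neighbouring carbons, C4 and C6.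

Back to the forecaster, then. The forecaster reasoned that the chlorine on C6 would put the largest orbital coefficient on C9. That end should then pair with the methylene carbon C1. The forecaster expected the two ends to be very unequal, and it reasoned that C9-C1 would form well ahead and stay fairly short. C6-C4 should stay long because it would join two carbons that each bear a chlorine. The forecaster thought the orbital match at that end would also be weaker. The forecaster argued that the chlorine on partner A would add repulsion and lift the barrier. The forecaster concluded that one bond partly formed and the other hardly begun would put the transition state early on the path.

Now we turn to the calculation and take the geometry in hand. The saddle point carries a single imaginary frequency of 485i cm-1. We start at the methylene end, where the optimised structure has a C9-C1 distance of 2.00 Å at the transition state, and the forecast of 2.10 Å for C9-C1 proved 0.10 Å too long, which counts as a hit. For the carbons with the two chlorines we read a C6-C4 distance of 2.74 Å. The forecast of 2.60 Å for C6-C4 proved 0.14 Å too short, which counts as a hit. For scale, we write beside them a C9-C1 distance of 1.53 Å at the product end of the path and a C6-C4 distance of 1.54 Å.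

Next we want energies, and we fix the terms on the board: the level is ωB97M-V/def2-TZVP//B3LYP-D3(BJ)/def2-SVP in the gas phase, the energies are given in electronic energy and a barrier is counted from the separated molecules, unless something else is named. We begin with the frontier orbitals, where the gap from the HOMO of partner A to the LUMO of partner B at B3LYP-D3(BJ)/def2-SVP, 4.1 eV, is smaller than the gap from the HOMO of partner B to the LUMO of partner A at B3LYP-D3(BJ)/def2-SVP, 6.4 eV. Then comes the cost of bending each partner into shape, and here the electronic distortion energy of partner B at B3LYP-D3(BJ)/def2-SVP in the gas phase, 10.0 kcal/mol, is smaller than that of partner A, 15.8 kcal/mol. Next on the board comes an electronic interaction energy of -18.0 kcal/mol between the two distorted partners at the transition state at B3LYP-D3(BJ)/def2-SVP in the gas phase.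

Now we ask how high the step stands. We write down a 7.9 kcal/mol barrier in electronic energy above the separated molecules at B3LYP-D3(BJ)/def2-SVP in the gas phase. Beneath it we write a 16.0 kcal/mol barrier in electronic energy above the separated molecules at ωB97M-V/def2-TZVP//B3LYP-D3(BJ)/def2-SVP in the gas phase. The blind forecast of 17.0 kcal/mol for the barrier in electronic energy above the separated molecules at ωB97M-V/def2-TZVP//B3LYP-D3(BJ)/def2-SVP in the gas phase proved 1.0 kcal/mol too high, which counts as a hit. For the whole step from left to right, we note a reaction energy of -46.3 kcal/mol in electronic energy between the separate, relaxed molecules of the two sides at ωB97M-V/def2-TZVP//B3LYP-D3(BJ)/def2-SVP in the gas phase.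

That leaves the look of the transition state, and how far each bond has come. Here we need one more convention: the charges are IAO charges and the bond orders are of Wiberg's kind, in the IAO basis, at B3LYP-D3(BJ)/def2-SVP. Between the partners, partner A has given up 0.15 e of charge at the transition state, and partner B has taken up 0.15 e of charge at the transition state. For the forming bonds we have a C9-C1 bond order of 0.50 at the transition state and a C6-C4 bond order of 0.16. Around them in the frame we add a C3-C5 bond order of 1.34 and a C1-C4 bond order of 1.40. C9-C1 has covered 49% of the way to its product bond order, and C6-C4 has covered 16% of the way to its product bond order. The two forming bonds have made 33% of their change in bond order on average. The blind forecast that the transition state would be early holds: the saddle point is early.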